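The forecaster had the structures, the bonds that change, the level, the medium and the question. It had no number of the calculation. I begin where it began, with the drawing.

The step is drawn as `Clc1ccc([NH2+:9][BH3-:3])cc1.C[C:7](C(F)(F)F)=[O:2]>>Clc1ccc([NH:9][BH2:3])cc1.C[C@@H:7](C(F)(F)F)[OH:2]`. I read the left side. N9 carries two hydrogens, one of them H9. N9 is also joined to B3 and to a para-chlorophenyl ring. B3 carries three hydrogens, one of them H3. N9 has a formal plus charge and B3 a formal minus charge. In the other molecule, C7 carries a methyl group, a trifluoromethyl group and a double bond to O2.

The step drawn here, read from left to right, is a transfer of two hydrogens from an amine borane to a carbonyl group.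

Partner A is `[BH3-:3][NH2+:9]c1ccc(Cl)cc1`, which bears B3, H3, H9 and N9, and partner B is `C[C:7](=[O:2])C(F)(F)F`, which bears O2 and C7.

I read off what must change. H3 leaves B3 and lands on C7. H9 leaves N9 and lands on O2. So H9-O2 and H3-C7 form, while H9-N9 and B3-H3 break. C7-O2 drops to a single bond.

Now I retrace the reasoning from those structures. The forecaster reasoned that the trifluoromethyl group would make C7 unusually electrophilic. It reasoned that the para-chlorophenyl ring would make H9-N9 more acidic. It thought that B3-H3 would stay hydridic enough to react. It concluded that both partners would push the barrier down. The forecaster guessed one figure for that barrier above the complex.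

The forecaster reasoned that the step would release a lot of energy, since a strong carbon-hydrogen bond and an oxygen-hydrogen bond would replace weaker bonds. It concluded that the transition state should be early. It expected B3-H3 to be moderately stretched there. It expected H3-C7 to be still long.

I turn to the calculation now. I start with the shape of the path. The path has a single stage, and the saddle point has a single imaginary frequency of 517i cm-1.

Next I need energies. The level is PBE0-D3(BJ)/def2-TZVP//B3LYP-D3(BJ)/def2-SVP in the gas phase and the energies are given in electronic energy, unless something else is named; a barrier is counted from the complex of the two partners.

How high is the saddle point? The calculation gives a 5.4 kcal/mol barrier in electronic energy above the complex of the two partners at PBE0-D3(BJ)/def2-TZVP//B3LYP-D3(BJ)/def2-SVP in the gas phase. The blind forecast of 14.0 kcal/mol for the barrier in electronic energy above the complex of the two partners at PBE0-D3(BJ)/def2-TZVP//B3LYP-D3(BJ)/def2-SVP in the gas phase came out 8.6 kcal/mol too high.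

And the whole step? Across it, the computed path has a reaction energy in electronic energy between the minima at the two ends of the path at PBE0-D3(BJ)/def2-TZVP//B3LYP-D3(BJ)/def2-SVP in the gas phase that comes to -25.6 kcal/mol.

What goes into the climb? I pull the two partners apart at the saddle point and look at each one alone. The electronic distortion energy of partner A at B3LYP-D3(BJ)/def2-SVP in the gas phase, 14.9 kcal/mol, and that of partner B, 13.9 kcal/mol, are about the same. Set against each other in those shapes, the two partners meet with an electronic interaction energy of -36.3 kcal/mol between the two distorted partners at the transition state at B3LYP-D3(BJ)/def2-SVP in the gas phase.

The frontier orbitals come next. Partner A has the HOMO of partner A at -7.0 eV at B3LYP-D3(BJ)/def2-SVP, and partner B has the LUMO of partner B at -1.7 eV at B3LYP-D3(BJ)/def2-SVP. The gap from the HOMO of partner B to the LUMO of partner A at B3LYP-D3(BJ)/def2-SVP, 6.7 eV, is larger than the gap from the HOMO of partner A to the LUMO of partner B at B3LYP-D3(BJ)/def2-SVP, 5.4 eV.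

Now charge. By bond order is meant the Wiberg bond order in the IAO basis, by charge the IAO charge, at B3LYP-D3(BJ)/def2-SVP. Partner A has given up 0.28 e of charge at the transition state, and partner B has taken up 0.28 e of charge at the transition state. I check two atoms. The optimised structures give a charge of -0.39 e on O2 at the reactant end of the path and a charge of -0.54 e on O2 at the transition state. For boron they give a charge of -0.34 e on B3 at the reactant end of the path and a charge of -0.17 e on B3 at the transition state.

Now the geometry, one bond at a time. I take the forming bond to C7. The path closes on an H3-C7 distance of 1.11 Å at the product end of the path. The saddle point stands at an H3-C7 distance of 1.43 Å at the transition state. The forecast of 1.55 Å for H3-C7 came out 0.12 Å too long.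

I move to the bond to boron. The path opens from a B3-H3 distance of 1.22 Å at the reactant end of the path. The saddle point has a B3-H3 distance of 1.35 Å at the transition state. The forecast of 1.32 Å for B3-H3 came out 0.03 Å too short, which counts as a hit.

H9 remains. The saddle point has an H9-N9 distance of 1.10 Å and an H9-O2 distance of 1.46 Å.

What moves in the imaginary mode? H3-C7 makes up 57% of the stretching of the four forming and breaking bonds in the imaginary mode, and B3-H3 makes up 17% of the stretching of the four forming and breaking bonds in the imaginary mode.

How far has each bond come? I go to the bond orders. The bond order of H3-C7 at the transition state, 0.37, is larger than that of H9-O2, 0.22. The bond order of B3-H3 at the transition state, 0.55, is smaller than that of H9-N9, 0.66. H3-C7 has covered 40% of the way to its product bond order at the transition state. B3-H3 has covered 44% of the way to its product bond order. For the two bonds of H9, at the transition state, H9-O2 and H9-N9 are about equally far along. The four forming and breaking bonds have made 32% of their change in bond order on average at the transition state. The blind forecast that the transition state would be early holds: the saddle point is early.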